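`COC(OC)[CH:2]=[O+:6][BH3-:9]`

In the reactant, the carbon C2 carries one hydrogen and stands next to a carbon that bears two methoxy groups and a hydrogen of its own; its remaining partner is O6, joined to it by a double bond, and O6 is in turn bonded to the boron B9, which holds three hydrogens, H9 among them. The reaction as drawn is `COC(OC)[CH:2]=[O+:6][BH3-:9]>>COC(OC)[CH2:2][O:6][BH2:9]`. The step drawn here, read from left to right, is a hydride shift from boron to carbon in the Lewis adduct of a borane and a carbonyl compound. The reactant is an open chain with no ring anywhere in it. Its formal charges stand on two neighbouring atoms, plus on O6 and minus on B9, and they cancel, leaving the molecule neutral overall. As drawn, C2 has three neighbours: O6, its hydrogen and the carbon with the methoxy groups. O6 has three bonds, two of them to C2 and one to B9. B9 has four bonds, three to hydrogen and one to O6. The reacting atoms make up a chain, C2, O6, B9, H9, with C2 at one end and H9 at the other. The change joins these two ends: the H9-C2 bond forms and the B9-H9 bond breaks, so one bond forms and one breaks. In the same step, the C2-O6 bond drops to a single bond. The B9-O6 bond is drawn single on both sides. The two methoxy groups and the carbon that carries them are drawn identically on both sides of the arrow, and the two other hydrogens on B9 and the original hydrogen on C2 keep their places. One molecule stands on each side, and the two are isomers. The product carries formal charges on none of its atoms: C2 now bears two hydrogens, the former H9 being one of them, O6 has two single bonds, and B9 has three bonds, two to hydrogen and one to O6. B3LYP-D3(BJ)/def2-SVP, gas phase, for energies, geometries and harmonic frequencies alike; in this class one molecule passes through the saddle point, and both barriers count from the reactant at its lowest located minimum. Added here is the change in zero-point energy, the energy that a molecule's vibrations keep even at absolute zero. A correction of -0.8 kcal/mol leads from 15.7 kcal/mol in electronic energy to 14.9 kcal/mol with zero-point energy. In the 177 reactions counted for this class the median correction is -0.9 kcal/mol, four in five from -1.2 kcal/mol to -0.7 kcal/mol. Taking 0.9 kcal/mol off the electronic barrier of each of these reactions gave the one with zero-point energy to within 0.3 kcal/mol in at least four cases in five: the margin to keep. For this reaction the median correction gives 14.8 kcal/mol, the computed barrier 14.9 kcal/mol: a gap of 0.1 kcal/mol, inside the margin.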